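The forecaster had the two drawn structures, the list of bonds that change, the level of theory and the medium. It had no geometry, no energy and no bond order. The reactant is `C[CH:7](N)[C:2](O)=[C:5]=N` and the product is `[H]/N=[CH:5]/[C:2](O)=[C:7](/C)N`.

Reading the drawings is simple enough. In the reactant H7 sits on C7, a saturated carbon that also carries a methyl group and an amino group. C7 is bonded to C2, which bears the hydroxyl group, and C2 is doubly bonded to C5, which in turn is doubly bonded to nitrogen. In the product the former H7 sits on C5. So C7-H7 breaks and C5-H7 forms. C2-C5 drops to a single bond, and C2-C7 rises to a double bond. The atoms H7, C7, C2 and C5 make up a ring of four at the saddle point.

The forecaster reasoned that a hydrogen shift through four centres should be costly, because the hydrogen could not interact well with both carbons at once. It thought that two features would soften this. In the forecaster's view the amino group would make the hydrogen on C7 ready to leave with hydride-like character, and the ketenimine carbon was thought to be eager to accept it. The forecaster argued that the hydroxyl group and the developing conjugation would steady the shift of charge further. Even so, it expected a barrier above that of ordinary ionic steps. For the geometry, the forecaster pictured a bridge close to symmetric between two carbons of like character, so both partial bonds should be long and close to each other. It expected the breaking bond to be slightly the shorter of the two, since it thought the step would release energy. On that reasoning the forecaster judged that the transition state would be central.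

Now the calculated geometry. On the two partial bonds to hydrogen: C5-H7 at the transition state, 1.39 Å, is shorter than C7-H7, 1.54 Å. So the forecaster's guess that the breaking bond would be the shorter of the two does not hold. For what follows, bond orders are Wiberg bond orders in the IAO basis and charges are IAO charges, at B3LYP-D3(BJ)/def2-SVP on the data set's geometries. The calculation gives a C7-H7 bond order of 0.39 at the transition state and a C5-H7 bond order of 0.46. On the share of change in each: C7-H7 stands at 59% of its change in bond order, and C5-H7 stands at 49% of its change in bond order. In the carbon skeleton the calculation gives a C2-C5 bond order of 1.53 and a C2-C7 bond order of 1.09. For the charges it gives 0.05 e on H7, 0.01 e on C5 and 0.14 e on C7.

That brings up the question of how high the saddle point stands. A word on conventions: barriers are counted from the reactant as the data set optimised it on its own; unless something else is named they are given in electronic energy, in the gas phase, at B3LYP-D3/TZVP. Bond orders and charges are ours, at B3LYP-D3(BJ)/def2-SVP on the geometries of the RGD1 data set; the energies are that set's own, at B3LYP-D3/TZVP; the set assigned the saddle point to this reaction with a trained classifier, and it reports no path followed from it at a DFT level. The data set lists this step in the opposite direction: the side told here as the reactant is the one that it lists as the product, and the barrier told here is counted from the data set's own energies of the saddle point and of that side. The calculation gives a 51.8 kcal/mol barrier in electronic energy at B3LYP-D3/TZVP in the gas phase (above the reactant as the data set optimised it on its own). Between the two sides it gives a -19.3 kcal/mol reaction energy in electronic energy at B3LYP-D3/TZVP in the gas phase (between the molecules of the two sides, each as the data set optimised it on its own). For the way back it gives a reverse barrier of 71.1 kcal/mol in electronic energy at B3LYP-D3/TZVP in the gas phase (above the product as the data set optimised it on its own).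

The verdicts, item by item. On the breaking bond: the blind forecast of 1.42 Å for C7-H7 at the transition state was 0.12 Å too short, which counts as a hit. On the forming bond: the forecast of 1.48 Å for C5-H7 was 0.09 Å too long, which counts as a hit. On the position of the saddle point: the blind forecast that the transition state would be central holds: the saddle point is central. On the barrier: the blind forecast of 38.0 kcal/mol for the barrier in electronic energy at B3LYP-D3/TZVP in the gas phase (above the reactant as the data set optimised it on its own) was 13.8 kcal/mol too low.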